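The question is how high the barrier stands in `C/[CH:7]=[CH:1]\O.C=[C:5](C)[NH2:6]>>C=[C:5](C)[CH:7](C)[CH:1](O)[NH2:6]`, where C5-C7 and N6-C1 have to be made and C5-N6 has to be broken. The bonds that change in this step: a carbon-carbon bond forms, a carbon-nitrogen bond forms, a carbon-nitrogen bond breaks and a carbon-carbon double bond becomes a single bond; the members of its class, steps that start from two molecules, drawn from a public data set and recomputed here, share this pattern. For the class it counts which bonds change and which of them share an atom, nothing else in the molecules; no member has more than 10 non-hydrogen atoms.

One molecule, `C/[CH:7]=[CH:1]\O`, is an enol, and its double bond joins C7 and C1. C7 bears a methyl group and one hydrogen, and C1 bears a hydroxyl group and one hydrogen. The methyl and hydroxyl groups stand on the same side of that double bond. The other molecule, `C=[C:5](C)[NH2:6]`, is a primary enamine. Its C5 bears a methyl group, a methylene carbon joined to it by a double bond, and the amino nitrogen N6, which carries two hydrogens. The reacting atoms are C5, C7, C1 and N6, and at the saddle point they form a ring of four atoms. C1-C7 drops to a single bond. In the product, `C=[C:5](C)[CH:7](C)[CH:1](O)[NH2:6]`, C5 bears C7 in place of N6, and C7 bears the methyl group, one hydrogen, C5 and C1. C1 now carries the hydroxyl group and the amino group on the same carbon.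

One level throughout, B3LYP-D3(BJ)/def2-SVP, geometries and harmonic frequencies included; 298.15 K, ideal gases at 1 atm each; in this class two molecules meet at the saddle point; each barrier is taken from the separated molecules. Zero-point energy, thermal enthalpy and entropy all change on the way up; the first two changes, and minus the temperature times the third, make the electronic barrier a free energy of activation. In free energy the barrier of this step reads 70.8 kcal/mol, in electronic energy 57.2 kcal/mol: they differ by the correction, +13.6 kcal/mol. By itself the entropy term is +14.0 kcal/mol: two molecules that moved freely are one unit at the saddle point, and that motion is now vibration. +14.1 kcal/mol is the median correction over 210 of the class's steps, and +12.6 kcal/mol to +15.5 kcal/mol holds four in five of them; the step told here lies inside that range. The rule to carry over: electronic barrier plus 14.1 kcal/mol gives the barrier in free energy, within 1.5 kcal/mol for at least four in five counted steps. For this step the sum is 71.3 kcal/mol, the computed barrier 70.8 kcal/mol: a gap of 0.5 kcal/mol, inside the margin.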